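A: In `CO[C:6]1=[C:1](C)[C@@H:3]2[CH:5]=[CH:4][C@@:2]1(C)[O:10][C:9]2=O>>CO[c:6]1[c:2](C)[cH:4][cH:5][cH:3][c:1]1C.O=[C:9]=[O:10]`, C2 carries a methyl group and the bridging oxygen O10, and its neighbour C6 carries the methoxy group. C3 carries a hydrogen, its neighbour C1 carries a methyl group, and the carbonyl carbon C9 links C3 to O10.

B: Which bonds have to go?

A: C3-C9 breaks and C2-O10 breaks. C9 and O10 leave with the carbonyl oxygen as `O=C=O`, and the carbon ring remains as `COc1c(C)cccc1C`.

A: As drawn, from left to right, this step is a retro-Diels-Alder loss of carbon dioxide from the bicyclic adduct of a 2-pyrone and an alkyne.

B: So there is one saddle point. How high is it, in what kind of energy, and from where is it counted?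

A: Take the convention first: barriers are counted from the reactant at its lowest located minimum; unless something else is named they are given in electronic energy, in the gas phase, at ωB97M-V/def2-TZVP//B3LYP-D3(BJ)/def2-SVP. In the calculation, the step has a 16.6 kcal/mol barrier in electronic energy above the reactant at its lowest located minimum at ωB97M-V/def2-TZVP//B3LYP-D3(BJ)/def2-SVP in the gas phase.

B: That is the bare electronic energy. What comes with the vibrations?

A: With zero-point energy included, the step shows a 15.1 kcal/mol barrier in electronic energy with zero-point energy above the reactant at its lowest located minimum at ωB97M-V/def2-TZVP//B3LYP-D3(BJ)/def2-SVP in the gas phase.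

B: And the enthalpy?

A: The enthalpy of activation is the heat content of the transition state minus that of the reactant, each with its vibrational and thermal terms. The computed step has a 15.2 kcal/mol barrier in enthalpy above the reactant at its lowest located minimum at ωB97M-V/def2-TZVP//B3LYP-D3(BJ)/def2-SVP in the gas phase.

B: Now free energy, and what of its low modes?

A: The harmonic treatment yields a 14.8 kcal/mol barrier in free energy (harmonic, 1 atm) above the reactant at its lowest located minimum at ωB97M-V/def2-TZVP//B3LYP-D3(BJ)/def2-SVP in the gas phase. The Grimme treatment of the low modes yields a 14.8 kcal/mol barrier in free energy (low modes after Grimme, 1 atm) above the reactant at its lowest located minimum at ωB97M-V/def2-TZVP//B3LYP-D3(BJ)/def2-SVP in the gas phase.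

B: And the standard state?

A: On changing the standard state, the step shows a 14.8 kcal/mol barrier in free energy (low modes after Grimme, 1 M) above the reactant at its lowest located minimum at ωB97M-V/def2-TZVP//B3LYP-D3(BJ)/def2-SVP in the gas phase.

B: The reactant is one molecule. Is there a second starting point for the count?

A: The end of the path is one, and from there the step has a 16.6 kcal/mol barrier in electronic energy above the minimum at the reactant end of the path at ωB97M-V/def2-TZVP//B3LYP-D3(BJ)/def2-SVP in the gas phase.

B: Where does the step lead?

A: The path shows a reaction energy in electronic energy between the minima at the two ends of the path at B3LYP-D3(BJ)/def2-SVP in the gas phase that comes to -51.1 kcal/mol. The step has a reaction energy in electronic energy between the minima at the two ends of the path at ωB97M-V/def2-TZVP//B3LYP-D3(BJ)/def2-SVP in the gas phase that comes to -45.2 kcal/mol.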